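Two methyl groups on one carbon, an ethyl and an ester group on another: that is what stands at the reacting carbons of `C[C:1](C)=[S+:3][O-:2].CC[C:9](C(=O)OC)=[CH2:6]>>CC[C@@:9]1(C(=O)OC)[O:2][S:3][C:1](C)(C)[CH2:6]1`. As drawn, from left to right, this step is a 1,3-dipolar cycloaddition of a sulfine (a thiocarbonyl oxide) to an alkene.

Take the sulfine. C1 carries the two methyl groups and no hydrogen, and it is doubly bonded to S3. S3 bears a formal positive charge. O2 is joined to S3 by a bond drawn single and bears a formal negative charge. So the chain of three atoms C1, S3, O2 has a carbon at one end and an oxygen at the other, and those two ends are where the new bonds go.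

Now the alkene. C6 is a methylene end with two hydrogens and no other substituent. C9, its partner in the double bond, carries the ethyl group and the methyl ester, the ester joined through its carbonyl carbon. C9 has no hydrogen.

Which end goes where can be read from the labels: the methylene carbon C6 bonds to the dimethyl carbon C1, and the ester-bearing carbon C9 bonds to O2. Two bonds form, C1-C6 and O2-C9. C1-S3 drops to a single bond, and C6-C9 drops to a single bond. Every atom of both molecules ends up in the one product.

New in the product is a saturated ring of five atoms, O2, S3, C1, C6, C9, with no formal charges left. C1 now bears its two methyl groups, S3 and C6. C9 now bears O2, C6, the ethyl group and the ester group, and it is drawn as a stereocentre with one configuration.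

Both barriers are electronic energies in the gas phase, counted from the separated molecules, on geometries from B3LYP-D3(BJ)/def2-SVP. Between B3LYP/def2-SVP and B3LYP-D3(BJ)/def2-SVP this step's barrier moves by -11.1 kcal/mol: from 16.5 kcal/mol to 5.4 kcal/mol. Of its class 423 steps are computed alike: for them that move has a median of -10.3 kcal/mol, and eight of ten lie between -12.4 kcal/mol and -8.1 kcal/mol: this step lies inside that span. A next step of this class computed alike: its barrier at B3LYP/def2-SVP plus the class's median, give or take 2.2 kcal/mol, is what to expect at B3LYP-D3(BJ)/def2-SVP: it held in eight of ten or more of these steps. For this step the sum is 6.2 kcal/mol and the barrier at B3LYP-D3(BJ)/def2-SVP 5.4 kcal/mol: 0.8 kcal/mol apart, within the allowance. Oxidised sulfur needs a larger basis than def2-SVP. B3LYP-D3(BJ)/def2-SVP puts this step's barrier too low: on the same geometries ωB97M-V/def2-TZVP gives 16.8 kcal/mol.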